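The bonds that have to be made and broken are read from the reaction as drawn, `CO[C:1]1=[C:9](OC)[C@@H:2](F)[C:6]1=O>>CO[C:1](/[C:9](OC)=[CH:2]/F)=[C:6]=O`. One bond breaks, C6-C2, and no pair of atoms that stood unbonded in the reactant becomes bonded. C6-C1 rises to a double bond. C9-C2 rises to a double bond. C1-C9 drops to a single bond. Every one of these changes lies within a single ring, so the step takes one molecule to one isomeric molecule.

The reactant is a cyclobutenone, a four-membered ring of C1, C9, C2 and C6, in which C1 and C9 share the double bond of the ring. Each of these two carbons carries a methoxy group. C6 is the carbonyl carbon, bonded within the ring to C1 and to C2. C2 is the saturated ring carbon; it carries a fluorine atom and a hydrogen atom and is a stereocentre as drawn.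

Now cut the ring at C6-C2 and do the bookkeeping on the drawn structures. The electron pair of C6-C2 ends up between C9 and C2, and the second pair of the ring double bond ends up between C1 and C6. The result is an open chain, a vinylketene. C6 stands between C1 and its oxygen in a ketene unit, and C2, with its fluorine and hydrogen, is the end carbon of an alkene. The stereocentre at C2 is gone, and the alkene has a defined configuration as drawn. Both methoxy groups stay where they were, on C1 and C9. What remains to be asked is how high the barrier to this ring opening stands.

Each number in a solvent rests on single points at the gas-phase geometries, in electronic energy at B3LYP-D3(BJ)/def2-SVP, and is set against the gas phase; the barrier is counted from the minimum at the reactant end of the path; up to 0.5 kcal/mol counts as about the same. In the calculation, the opening of the ring carries a barrier of 27.2 kcal/mol in the gas phase. Acetonitrile raises the barrier by 1.5 kcal/mol in the conductor-like model and raises it by 2.3 kcal/mol in SMD. Toluene raises the barrier by 0.9 kcal/mol in the conductor-like model and raises it by 1.7 kcal/mol in SMD. In the conductor-like model the barrier comes out 0.6 kcal/mol higher in acetonitrile than in toluene. By charge is meant the IAO charge. The labelled atoms are the four ring carbons of the reactant as drawn, C1, C9, C2 and C6, and at them C6-C2 breaks, C6-C1 rises to a double bond, C9-C2 rises to a double bond and C1-C9 drops to a single bond. Signs aside, the labelled atoms bear 0.12 e less charge at the transition state than at the reactant end of the path. In every 100 steps computed alike whose labelled atoms bear over 0.10 e less charge, signs aside, at the transition state, acetonitrile in the conductor-like model lowers the barrier in 31, raises it in 33 and leaves it about the same in 36: this step belongs to the 33 with the higher barrier; in SMD acetonitrile raises this step's barrier.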